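Bonds to make in `[F:5][C:8][F:3].Fc1ccccc1[C:1]#[C:4]C(F)(F)F>>Fc1ccccc1[C:1]1=[C:4](C(F)(F)F)[C@:8]1([F:5])[F:3]`: C8-C1 and C8-C4, and nothing is drawn as breaking. The step drawn here, read from left to right, is an addition of a singlet carbene to an alkyne (a cyclopropene forms).

The two molecules, one at a time. The carbene `[F:5][C:8][F:3]` is a single carbon, C8, with F5 and F3 as its only substituents: two single bonds to fluorine, no hydrogen, and no bond to any other atom. The alkyne `Fc1ccccc1[C:1]#[C:4]C(F)(F)F` has its triple bond between C1 and C4, an internal one, with no hydrogen on either end. C1 carries a benzene ring, attached directly, and that ring has a fluorine on the ring carbon next to the point of attachment, which makes it an ortho-fluorophenyl group. C4 carries a trifluoromethyl group. The two ends of the triple bond bear different groups: an aryl ring on C1, a carbon with three fluorines on C4. C8 is the common end of both new bonds, with C1 and C4 each joined to it.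

In the product `Fc1ccccc1[C:1]1=[C:4](C(F)(F)F)[C:8]1([F:5])[F:3]`, C1, C4 and C8 make up a three-membered ring, a cyclopropene. C1-C4 is the ring's double bond, where the alkyne had a triple bond, and C8 is a saturated ring carbon with four single bonds: to C1, to C4, to F5 and to F3.

Measured from the separated molecules, the two barriers share one level, B3LYP-D3(BJ)/def2-SVP, which also gave geometries and harmonic frequencies; each gas counts as ideal, 1 atm, 298.15 K; in this class two molecules meet at the saddle point. To reach a free energy of activation the electronic barrier is corrected for zero-point energy, for thermal enthalpy and, through minus the temperature times its change, for entropy. This step has an electronic barrier of 5.7 kcal/mol; in free energy it stands at 18.1 kcal/mol: a correction of +12.4 kcal/mol. Two molecules become one unit at the saddle point, so free motion turns into vibration: the entropy term alone comes to +12.0 kcal/mol. In the 94 steps counted for this class the median correction is +11.8 kcal/mol, four in five from +10.5 kcal/mol to +12.6 kcal/mol; this step's correction lies inside that range. An estimate for a further step of the class: its electronic barrier and 11.8 kcal/mol on top, give or take 1.3 kcal/mol; at least four counted steps in five bear that out. This step's own sum, 17.5 kcal/mol, misses the computed 18.1 kcal/mol by 0.6 kcal/mol: inside the margin. B3LYP-D3(BJ)/def2-SVP puts this step's electronic barrier too low: on the same geometries ωB97M-V/def2-TZVP gives 13.2 kcal/mol.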